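`C[C:8](C)=[CH:7][CH:2](O)[NH:1]C`

Look at the two bonds this step turns on: C8-N1 has to be made and N1-C2 has to be broken, in `C[C:8](C)=[CH:7][CH:2](O)[NH:1]C>>C[C:8](C)(/[CH:7]=[CH:2]/O)[NH:1]C`. Steps of two public data sets, computed anew, with the same pattern of forming, breaking and order-changing bonds between the same elements make up its class.

What do you have on the left? A neutral open-chain molecule, with no ring in it and no formal charge. Its backbone is a chain of three carbons: C2, C7 and C8. What sits at C2? This carbon bears a hydroxyl group, a hydrogen, the nitrogen N1 and its neighbour C7. And at N1? Beside C2, this nitrogen bears a methyl group and a hydrogen. C7 bears one hydrogen and is joined to C8 by the double bond of the reactant. C8 bears two methyl groups and no hydrogen.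

What has to happen to these atoms? N1 has to change its carbon. It starts on C2 and ends on C8, at the other end of the chain of three, and it takes its methyl group and its hydrogen with it. N1-C2 breaks and C8-N1 forms. C8-C7 drops to a single bond, and C2-C7 rises to a double bond. Does any hydrogen change its atom? No, each one stays where it is drawn, and the hydroxyl group stays on C2. At the saddle point the reacting atoms N1, C2, C7 and C8 form a ring of four atoms.

What is new on the right? C8 now bears the methylamino nitrogen beside its two methyl groups, and the hydroxyl group on C2 now stands on a doubly bonded carbon, which makes the product an enol.

The geometries come from B3LYP-D3(BJ)/def2-SVP; the barriers, electronic energies in the gas phase, count from the minimum at the reactant end of the path. The barrier of this step: 67.9 kcal/mol at B3LYP/def2-SVP; 66.2 kcal/mol at B3LYP-D3(BJ)/def2-SVP; the move, -1.7 kcal/mol. In its class, 181 steps computed alike, the same change comes to -0.4 kcal/mol in the median and to between -1.1 kcal/mol and +0.1 kcal/mol in eight of ten: this step lies under the lower end of that span. The class's median move, -0.4 kcal/mol, is small: what counts on a next step of this class computed alike is the allowance: the barrier at B3LYP/def2-SVP with the median added came within 0.7 kcal/mol of the barrier at B3LYP-D3(BJ)/def2-SVP in eight of ten or more of these steps. On this step itself 67.9 kcal/mol with the median added gives 67.5 kcal/mol, 1.3 kcal/mol from the 66.2 kcal/mol at B3LYP-D3(BJ)/def2-SVP: outside that allowance; with nothing added the two barriers lie 1.7 kcal/mol apart; this step is itself among the 181 steps counted.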